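`C[C:9](=[CH:3]N)[CH3:4].C[C:5](C)=[NH:1]`

Six atoms carry the whole change, and they are N1, C5, C3, C9, C4 and H4. At the saddle point these reacting atoms form a ring of six. What does the ring have to do? The drawn structures answer that much. One molecule is `C[C:9]([CH3:4])=[CH:3]N`, the other is `C[C:5](C)=[NH:1]`, and the product is `[CH2:4]=[C:9](C)[CH:3](N)[C:5](C)(C)[NH2:1]`. C5-C3 forms and joins the two molecules. N1-H4 forms while C4-H4 breaks, so the hydrogen leaves a methyl group of the one molecule and ends on the nitrogen of the other. C9-C3 drops to a single bond, C4-C9 rises to a double bond, and C5-N1 drops to a single bond.

That is the bookkeeping. What does it cost to reach the saddle point, and from which zero is the cost counted? A convention has to stand before any number: energies are given in electronic energy at B3LYP-D3(BJ)/def2-SVP in the gas phase, unless something else is named, and a barrier is counted from the separated molecules. The geometries were optimised at B3LYP-D3(BJ)/def2-SVP, and the climb comes out as a barrier of 25.5 kcal/mol in electronic energy above the separated molecules at B3LYP-D3(BJ)/def2-SVP in the gas phase.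

What does the next level by name say of the same structures? A single point on them brings a barrier of 35.3 kcal/mol in electronic energy above the separated molecules at B3LYP/def2-SVP//B3LYP-D3(BJ)/def2-SVP in the gas phase. As for the difference, at B3LYP-D3(BJ)/def2-SVP, in electronic energy, the D3(BJ) dispersion term lowers the barrier, counted from the separated molecules, by 9.8 kcal/mol.

What does a level with another name and another basis set say of the same structures? A single point there yields a barrier of 35.3 kcal/mol in electronic energy above the separated molecules at ωB97M-V/def2-TZVP//B3LYP-D3(BJ)/def2-SVP in the gas phase. Set against the geometry's own level, in electronic energy in the gas phase, the change from B3LYP-D3(BJ)/def2-SVP to ωB97M-V/def2-TZVP//B3LYP-D3(BJ)/def2-SVP raises the barrier, counted from the separated molecules, by 9.7 kcal/mol.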